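The forecaster thought of one thermal step without an intermediate for this reaction: `[C@@H](ON=C1CCN(C)CC1)([C:1]#[CH:9])C.C1CCCC(C1)[N:7]=[N+:4]=[N-:3]>>CN1CCC(=NO[C@@H](C)[c:1]2[cH:9][n:3][n:4][n:7]2C2CCCCC2)CC1`.

In kind, the step is a cycloaddition of an azide to a terminal alkyne that gives the 1,5-triazole.

What do the drawings offer? In the substrate, C1 and C9 are joined by the triple bond. C9 carries a hydrogen, and C1 carries the side chain with the oxime oxygen on its branched carbon. In the cyclohexyl azide, N7 bears the cyclohexyl ring, N3 is the end nitrogen, and N4 stands between them. The new bonds are C9-N3 and C1-N7.

How high should the barrier be? The forecaster reasoned that azide and alkyne would both have to bend before much bonding was repaid. It thought the alkyne would offer little orbital help. It judged the pull of the oxygen on the propargylic carbon to be a small one. The forecaster expected the loss of the weak attraction between the partners to add to the climb. It also expected some cost from bringing two substituted centres together.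

What should the transition state look like? The forecaster expected a strongly exothermic addition to have a fairly early transition state, with both forming bonds long. It expected C9-N3 to be the tighter contact, because the terminal carbon C9 should reach the exposed end nitrogen N3 closely. It expected C1-N7 to stay further out, because the groups on C1 and N7 should repel each other.

The origin of both geometries and energies is a neural network potential, OrbMol v2. The potential aims to copy ωB97M-V with def2-TZVPD. Geometries and energies both carry a correction from a small network trained on related steps at the potential's target DFT level.

Barriers count from the complex of the two partners, in gas-phase electronic energy.

The height of the step comes next. This addition has a barrier that comes to 23.7 kcal/mol. The blind guess of 24.0 kcal/mol for the barrier lies 0.3 kcal/mol over the calculated value. Just one starting conformer and arrangement of the partners was followed.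

What of the energy between the two sides? This step carries a -71.3 kcal/mol reaction energy between the minima at either end.

Now the bonds themselves. Charges and Wiberg bond orders stem from GFN2-xTB. The triple bond of the substrate and the azide unit show a bond order of 2.58 for C9-C1 at the saddle point, a bond order of 1.49 for N7-N4 and a bond order of 2.04 for N4-N3. The two ring bonds show a bond order of 0.30 for C9-N3 and a bond order of 0.25 for C1-N7.

What lengths do those ring bonds reach in the product? The triazole has a C9-N3 separation of 1.36 Å at the product end and C1-N7 at 1.35 Å at the product end.

Last comes the geometry of the saddle point. The computed structure has a C9-N3 distance of 2.11 Å in the transition structure. The forecast of 2.08 Å for C9-N3 is 0.03 Å shorter than the calculated value. The second ring bond appears as C1-N7 at 2.15 Å in the transition state. The guess of 2.25 Å for C1-N7 is 0.10 Å longer than the calculated value.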